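The bonds to settle in `Clc1ccccc1[S@@:2](=[O:6])[S:3][CH:1]1CCCC1>>Clc1ccccc1[S:2][OH:6].C1CC[C:1](=[S:3])C1` are these: H1-O6 forms, while H1-C1 and S3-S2 break. Alongside them, C1-S3 rises to a double bond and S2-O6 drops to a single bond. As drawn, from left to right, this step is a syn elimination of a thiosulfinate over five centres, giving a thiocarbonyl compound and a sulfenic acid. Reading the drawing, H1 moves from C1 on the five-membered carbon ring to O6, and S3 parts from S2 and stays on C1 as the sulfur of the thiocarbonyl group. The chlorophenyl ring stays on S2, which keeps O6. At the saddle point the reacting atoms form a ring of five atoms.

Anyone planning around this step has two open questions. How high is the barrier, and how far does that number differ from one level of theory to another? And what is the reaction energy at each level?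

The saddle point and the minima on both sides were optimised at B3LYP-D3(BJ)/def2-SVP, and every other level here is a single point on those structures. For this text, energies are given in electronic energy at B3LYP-D3(BJ)/def2-SVP in the gas phase and a barrier is counted from the reactant at its lowest located minimum, unless something else is named. The geometry's own level gives a barrier that comes to 15.6 kcal/mol in electronic energy above the reactant at its lowest located minimum at B3LYP-D3(BJ)/def2-SVP in the gas phase. For the step from end to end, it gives an 8.9 kcal/mol reaction energy in electronic energy between the separate, relaxed molecules of the two sides at B3LYP-D3(BJ)/def2-SVP in the gas phase.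

Start with a swap of basis set alone, which brings a barrier that comes to 19.8 kcal/mol in electronic energy above the reactant at its lowest located minimum at B3LYP-D3(BJ)/6-31G(d)//B3LYP-D3(BJ)/def2-SVP in the gas phase. With it comes an 11.1 kcal/mol reaction energy in electronic energy between the separate, relaxed molecules of the two sides at B3LYP-D3(BJ)/6-31G(d)//B3LYP-D3(BJ)/def2-SVP in the gas phase. Put as a shift, in electronic energy in the gas phase, the change from B3LYP-D3(BJ)/def2-SVP to B3LYP-D3(BJ)/6-31G(d)//B3LYP-D3(BJ)/def2-SVP raises the barrier, counted from the reactant at its lowest located minimum, by 4.2 kcal/mol.

The next level keeps the basis set of the geometry's own level and swaps the functional. This one brings a barrier that comes to 16.2 kcal/mol in electronic energy above the reactant at its lowest located minimum at PBE0-D3(BJ)/def2-SVP//B3LYP-D3(BJ)/def2-SVP in the gas phase. Beside that barrier stands an 11.0 kcal/mol reaction energy in electronic energy between the separate, relaxed molecules of the two sides at PBE0-D3(BJ)/def2-SVP//B3LYP-D3(BJ)/def2-SVP in the gas phase. As a shift, in electronic energy in the gas phase, the change from B3LYP-D3(BJ)/def2-SVP to PBE0-D3(BJ)/def2-SVP//B3LYP-D3(BJ)/def2-SVP moves the barrier, counted from the reactant at its lowest located minimum, by 0.6 kcal/mol: the two values count as about the same.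

The last three levels share one functional and differ in basis set, so take them one basis set at a time. The opening one gives a barrier that comes to 21.3 kcal/mol in electronic energy above the reactant at its lowest located minimum at M06-2X/6-31G(d)//B3LYP-D3(BJ)/def2-SVP in the gas phase. The two ends of the step then stand at a 6.1 kcal/mol reaction energy in electronic energy between the separate, relaxed molecules of the two sides at M06-2X/6-31G(d)//B3LYP-D3(BJ)/def2-SVP in the gas phase. Written as a shift, in electronic energy in the gas phase, the change from B3LYP-D3(BJ)/def2-SVP to M06-2X/6-31G(d)//B3LYP-D3(BJ)/def2-SVP raises the barrier, counted from the reactant at its lowest located minimum, by 5.7 kcal/mol.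

The second of the three gives a barrier that comes to 20.7 kcal/mol in electronic energy above the reactant at its lowest located minimum at M06-2X/6-311+G(d,p)//B3LYP-D3(BJ)/def2-SVP in the gas phase. Its companion for the whole step is a 3.4 kcal/mol reaction energy in electronic energy between the separate, relaxed molecules of the two sides at M06-2X/6-311+G(d,p)//B3LYP-D3(BJ)/def2-SVP in the gas phase. Counted as a shift, in electronic energy in the gas phase, the change from B3LYP-D3(BJ)/def2-SVP to M06-2X/6-311+G(d,p)//B3LYP-D3(BJ)/def2-SVP raises the barrier, counted from the reactant at its lowest located minimum, by 5.1 kcal/mol.

The remaining basis set brings a barrier that comes to 25.9 kcal/mol in electronic energy above the reactant at its lowest located minimum at M06-2X/def2-TZVP//B3LYP-D3(BJ)/def2-SVP in the gas phase. For the whole step it brings an 11.6 kcal/mol reaction energy in electronic energy between the separate, relaxed molecules of the two sides at M06-2X/def2-TZVP//B3LYP-D3(BJ)/def2-SVP in the gas phase. Here too, as a shift, in electronic energy in the gas phase, the change from B3LYP-D3(BJ)/def2-SVP to M06-2X/def2-TZVP//B3LYP-D3(BJ)/def2-SVP raises the barrier, counted from the reactant at its lowest located minimum, by 10.3 kcal/mol.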